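`COC(=O)C[n:5]1[n:9][c:7](C)[o:8][c:3]1=O`

What happens to the barrier for losing carbon dioxide from this ring when I change the group on N5?

Let us start with the drawings. Both molecules, `COC(=O)C[n:5]1[n:9][c:7](C)[o:8][c:3]1=O` and `CC(=O)c1ccc(-[n:5]2[n:9][c:7](C)[o:8][c:3]2=O)cc1`, hold the same five-membered ring, built from N5, N9, C7, O8 and C3. C7 carries a methyl group and C3 carries a carbonyl oxygen. The reaction, drawn for the (methoxycarbonyl)methyl member, is `COC(=O)C[n:5]1[n:9][c:7](C)[o:8][c:3]1=O>>COC(=O)C[N-:5][N+:9]#[C:7]C.O=[C:3]=[O:8]`. C7-O8 breaks and N5-C3 breaks. Carbon dioxide leaves with C3 and O8, and the remaining fragment has a formal negative charge on N5 and a formal positive charge on N9.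

The one change sits on N5, an atom that loses a bond in this step. One member has a (methoxycarbonyl)methyl group there, with a methylene between N5 and the ester group. The other has a 4-acetylphenyl group, with the benzene ring bonded straight to N5 and the acetyl group at the para position.

From these structures a blind forecast expected the following. The forecaster reasoned that negative charge would develop on N5 as N5-C3 stretches. It reasoned that the 4-acetylphenyl group would take up that charge directly and spread it onto the acetyl oxygen. The forecaster thought the ester group would help only inductively through the methylene. It reasoned that sharing the N5 lone pair with the benzene ring would weaken N5-C3 in the reactant. The forecaster concluded that the 4-acetylphenyl member would have the lower barrier, and it guessed a definite gap between the two.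

What follows is electronic energy at ωB97M-V/def2-TZVP on geometries from B3LYP-D3(BJ)/def2-SVP in the gas phase wherever nothing else is named, with each barrier counted from the reactant at its lowest located minimum. Take the order of the two barriers: the blind forecast that the 4-acetylphenyl member would have the lower barrier does not hold: the barrier in electronic energy above the reactant at its lowest located minimum at ωB97M-V/def2-TZVP//B3LYP-D3(BJ)/def2-SVP in the gas phase for the 4-acetylphenyl member, 59.0 kcal/mol, is higher than that for the (methoxycarbonyl)methyl member, 57.8 kcal/mol. The blind forecast of 4.0 kcal/mol for the gap by which the 4-acetylphenyl member would lie below the other, both barriers taken in electronic energy above the reactant at its lowest located minimum at ωB97M-V/def2-TZVP//B3LYP-D3(BJ)/def2-SVP in the gas phase, came out 5.2 kcal/mol too large. In the calculation, the barrier in electronic energy above the reactant at its lowest located minimum at ωB97M-V/def2-TZVP//B3LYP-D3(BJ)/def2-SVP in the gas phase of the 4-acetylphenyl member lies 1.2 kcal/mol above that of the (methoxycarbonyl)methyl member. A second pair of barriers stands beside these. The barrier in electronic energy above the reactant at its lowest located minimum at B3LYP-D3(BJ)/def2-SVP in the gas phase for the (methoxycarbonyl)methyl member, 53.3 kcal/mol, and that for the 4-acetylphenyl member, 53.3 kcal/mol, are about the same.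

Now look at each transition state. The charges are IAO charges and the bond orders are of Wiberg's kind, in the IAO basis, at B3LYP-D3(BJ)/def2-SVP. The group stands on N5. The bonds to ask about are N5-C3, at that atom, and then C7-O8. At the transition state of the (methoxycarbonyl)methyl member, C7-O8 is further along than N5-C3, and C7-O8 is further along than N5-C3 at the transition state of the 4-acetylphenyl member. Several other quantities can be set side by side at once. The two members are about the same in the mean share of their change in bond order that the two breaking bonds have made, the charge on C7, the charge on N5 and the charge on C3, all at the transition state. Along the path, the transition state is late in both members.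

How evenly do the bonds change? The synchronicity at the transition state of the (methoxycarbonyl)methyl member, 0.69, is smaller than that at the transition state of the 4-acetylphenyl member, 0.78. Where does the step end? The reaction energy in electronic energy between the separate, relaxed molecules of the two sides at ωB97M-V/def2-TZVP//B3LYP-D3(BJ)/def2-SVP in the gas phase for the (methoxycarbonyl)methyl member, 52.2 kcal/mol, is higher than that for the 4-acetylphenyl member, 47.9 kcal/mol. What about O8, the atom that parts from C7 and stays on C3 in carbon dioxide? The charge on O8 at the transition state of the 4-acetylphenyl member, -0.48 e, is more positive than that at the transition state of the (methoxycarbonyl)methyl member, -0.52 e.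

Does the charge on O8 go along with the barrier here?

In this pair the lower barrier in electronic energy above the reactant at its lowest located minimum at ωB97M-V/def2-TZVP//B3LYP-D3(BJ)/def2-SVP in the gas phase goes with the more negative charge on O8 at the transition state.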